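Look at the sulfur in the step on the board, `C[S@@:9]([CH2:8][CH:7]=[CH2:4])=[N:2]C=O>>C[S:9][N:2](C=O)[CH2:4][CH:7]=[CH2:8]`. S9 carries a methyl group, a double bond to N2 and the methylene end C8 of an allyl chain, and N2 carries a formyl group. Where is the other end of that chain? It is C4, a terminal methylene joined to C7 by a double bond.

Which bonds have to change? Read the two sides and you see that C4-N2 forms and C8-S9 breaks. C4-C7 and N2-S9 each drop to a single bond, and C7-C8 rises to a double bond. So the chain ends up on nitrogen through its other end, while the methyl group stays on sulfur and the formyl group stays on nitrogen. The step drawn here, read from left to right, is a [2,3] rearrangement of an allyl sulfilimine to an N-allyl sulfenamide.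

Where do the structures come from? The saddle point and the minima on both sides were optimised at B3LYP-D3(BJ)/def2-SVP, and every other level you meet today is a single point on those geometries. Here is what stays open. How high is the barrier at each level? What is the reaction energy at each? How far do these numbers differ from level to level?

Energies are given in electronic energy at B3LYP-D3(BJ)/def2-SVP in the gas phase, unless something else is named, and a barrier is counted from the reactant at its lowest located minimum. Begin with the level of the geometry. The step has a barrier of 16.0 kcal/mol in electronic energy above the reactant at its lowest located minimum at B3LYP-D3(BJ)/def2-SVP in the gas phase. Beside it stands a reaction energy of -29.1 kcal/mol in electronic energy between the separate, relaxed molecules of the two sides at B3LYP-D3(BJ)/def2-SVP in the gas phase.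

Now change the basis set alone. What comes out? The step has a barrier of 17.2 kcal/mol in electronic energy above the reactant at its lowest located minimum at B3LYP-D3(BJ)/6-31G(d)//B3LYP-D3(BJ)/def2-SVP in the gas phase. Beside it stands a reaction energy of -26.7 kcal/mol in electronic energy between the separate, relaxed molecules of the two sides at B3LYP-D3(BJ)/6-31G(d)//B3LYP-D3(BJ)/def2-SVP in the gas phase. In electronic energy in the gas phase, the change from B3LYP-D3(BJ)/def2-SVP to B3LYP-D3(BJ)/6-31G(d)//B3LYP-D3(BJ)/def2-SVP raises the barrier, counted from the reactant at its lowest located minimum, by 1.2 kcal/mol.

Next comes a different functional, in two basis sets. The first of the pair yields a barrier of 22.3 kcal/mol in electronic energy above the reactant at its lowest located minimum at M06-2X/6-311+G(d,p)//B3LYP-D3(BJ)/def2-SVP in the gas phase. With it you get a reaction energy of -27.4 kcal/mol in electronic energy between the separate, relaxed molecules of the two sides at M06-2X/6-311+G(d,p)//B3LYP-D3(BJ)/def2-SVP in the gas phase. In electronic energy in the gas phase, the change from B3LYP-D3(BJ)/def2-SVP to M06-2X/6-311+G(d,p)//B3LYP-D3(BJ)/def2-SVP raises the barrier, counted from the reactant at its lowest located minimum, by 6.3 kcal/mol.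

How does the second of the pair come out? The calculation gives a barrier of 24.8 kcal/mol in electronic energy above the reactant at its lowest located minimum at M06-2X/def2-TZVP//B3LYP-D3(BJ)/def2-SVP in the gas phase. With it you get a reaction energy of -22.9 kcal/mol in electronic energy between the separate, relaxed molecules of the two sides at M06-2X/def2-TZVP//B3LYP-D3(BJ)/def2-SVP in the gas phase. In electronic energy in the gas phase, the change from B3LYP-D3(BJ)/def2-SVP to M06-2X/def2-TZVP//B3LYP-D3(BJ)/def2-SVP raises the barrier, counted from the reactant at its lowest located minimum, by 8.8 kcal/mol.

Your last stop has a third functional. Here the step has a barrier of 21.9 kcal/mol in electronic energy above the reactant at its lowest located minimum at PBE0-D3(BJ)/def2-TZVP//B3LYP-D3(BJ)/def2-SVP in the gas phase. Beside it stands a reaction energy of -20.8 kcal/mol in electronic energy between the separate, relaxed molecules of the two sides at PBE0-D3(BJ)/def2-TZVP//B3LYP-D3(BJ)/def2-SVP in the gas phase. In electronic energy in the gas phase, the change from B3LYP-D3(BJ)/def2-SVP to PBE0-D3(BJ)/def2-TZVP//B3LYP-D3(BJ)/def2-SVP raises the barrier, counted from the reactant at its lowest located minimum, by 5.9 kcal/mol.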